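Here is the step as it stands on the board: `Cc1ccc([N:7]=[N+:9]=[N-:3])cc1.Cl[C:8]#[CH:1]>>Cc1ccc(-[n:7]2[n:9][n:3][c:8](Cl)[cH:1]2)cc1`. The forecaster reasoned at once that the two outer nitrogens should be unequal. The step drawn here, read from left to right, is a 1,3-dipolar cycloaddition of an azide to an alkyne. Partner A is `Cc1ccc([N:7]=[N+:9]=[N-:3])cc1`, which bears N3, N7 and N9, and partner B is `[CH:1]#[C:8]Cl`, which bears C1 and C8.

Let us read the drawing slowly. N7, N9 and N3 make up the chain of partner A, with the formal positive charge on N9 and the formal negative charge on N3. N7 also carries the aryl ring, and a methyl group stands para to it on that ring. C1 and C8 are the two carbons of the triple bond of partner B. The chlorine stands on C8, and C1 carries the hydrogen. Two bonds form, N7-C1 and N3-C8, so the chlorine ends up on the ring carbon joined to N3. The product has a five-membered ring.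

Now we follow the forecaster through the rest of its reasoning. It mistook the terminal nitrogen N3 for the more nucleophilic end, which in an azide is the substituted nitrogen, here N7. The forecaster expected the aryl ring on N7 to buffer that nitrogen by conjugation. It concluded that N3-C8 should be shorter than N7-C1 at the transition state. For the barrier, the forecaster argued that the chlorine should lower it by polarising the triple bond and lowering the empty orbital of partner B. It reasoned that the para methyl group should raise the filled orbital of partner A a little. The forecaster judged that bending should cost partner A its linear conjugated stabilisation, and it weighed that cost against the help from the two groups. The forecaster argued that the ring closure should be strongly exothermic, so the transition state should sit early on the path. It pictured both forming bonds as still long there and partner A as only partly bent.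

Now we turn to the calculation, and we take the saddle point before anything else. The saddle point has a single imaginary frequency of 440i cm-1, and the path runs in one stage. Let us ask what moves along that mode. N7-C1 makes up 34% of the stretching of the two forming bonds in the imaginary mode, and N3-C8 makes up 66% of the stretching of the two forming bonds in the imaginary mode.

Next we put the ruler on the structure. The optimised saddle point has N7-C1 at 2.19 Å at the transition state. The forecast of 2.30 Å for N7-C1 was 0.11 Å too long, which counts as a hit. The ruler then goes to the other new bond, with N3-C8 at 2.20 Å. The forecast of 2.18 Å for N3-C8 was 0.02 Å too short, which counts as a hit. Side by side, N7-C1 at the transition state, 2.19 Å, and N3-C8, 2.20 Å, are about the same. For comparison, the far end of the path has N7-C1 at 1.36 Å at the product end of the path and N3-C8 at 1.35 Å.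

Lengths tell us about the atoms, and we want the electrons as well. For those we fix a convention: bond orders are Wiberg bond orders in the IAO basis and charges are IAO charges, at B3LYP-D3(BJ)/def2-SVP. The two new bonds show an N7-C1 bond order of 0.27 at the transition state and an N3-C8 bond order of 0.28. Beside them on the board stand an N9-N3 bond order of 2.15 and a C1-C8 bond order of 2.50. Counted as progress, N7-C1 has made 22% of its change in bond order, and N3-C8 has made 21% of its change in bond order. The two forming bonds have made 21% of their change in bond order on average, and N7-C1 and N3-C8 are about equally far along at the transition state. As to where the saddle point sits on the path, the blind forecast that the transition state would be early holds: the transition state is early.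

Before the energies, we write the frontier levels on the board. Partner A has the HOMO of partner A at -6.2 eV at B3LYP-D3(BJ)/def2-SVP and the LUMO of partner A at -1.0 eV at B3LYP-D3(BJ)/def2-SVP. Partner B has the HOMO of partner B at -7.5 eV at B3LYP-D3(BJ)/def2-SVP and the LUMO of partner B at 0.9 eV at B3LYP-D3(BJ)/def2-SVP. Across the pair, the gap from the HOMO of partner A to the LUMO of partner B at B3LYP-D3(BJ)/def2-SVP, 7.1 eV, is larger than the gap from the HOMO of partner B to the LUMO of partner A at B3LYP-D3(BJ)/def2-SVP, 6.5 eV.

That leaves the energies, and they need a convention too: unless something else is named, barriers are counted from the separated molecules and given in electronic energy, in the gas phase, at B3LYP-D3(BJ)/def2-TZVP//B3LYP-D3(BJ)/def2-SVP. For the step as a whole we write down a reaction energy that comes to -68.5 kcal/mol in electronic energy between the separate, relaxed molecules of the two sides at B3LYP-D3(BJ)/def2-TZVP//B3LYP-D3(BJ)/def2-SVP in the gas phase. Now we come to the height of the climb. Keeping the structures of the saddle point and of the minima on both sides as B3LYP-D3(BJ)/def2-SVP gave them, the barrier in electronic energy above the separated molecules in the gas phase is 16.2 kcal/mol at B3LYP-D3(BJ)/def2-SVP, 21.3 kcal/mol at ωB97M-V/def2-TZVP, 21.0 kcal/mol at ωB97X-D/6-311+G(d,p), 23.6 kcal/mol at ωB97X-D/def2-TZVP and 19.0 kcal/mol at B3LYP-D3(BJ)/def2-TZVP. The blind forecast of 15.5 kcal/mol for the barrier in electronic energy above the separated molecules at B3LYP-D3(BJ)/def2-TZVP//B3LYP-D3(BJ)/def2-SVP in the gas phase was 3.5 kcal/mol too low.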